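The alkyne `[CH:9]#[C:4]C(OC)OC` carries a dimethoxymethyl group on C4, and its other end, C9, carries a hydrogen. The nitrone `[CH2:3]=[N+:8]([O-:7])C1CC1` has a cyclopropyl group on N8, between C3 and O7. In `C=[N+]([O-])CC(=O)OC` the same position holds a (methoxycarbonyl)methyl group, and nothing else differs.

The cyclopropyl member is drawn as `C1CC1[N+:8](=[CH2:3])[O-:7].COC(OC)[C:4]#[CH:9]>>COC(OC)[C:4]1=[CH:9][CH2:3][N:8](C2CC2)[O:7]1`. C3-C9 and O7-C4 form, and the product is a five-membered ring. The varied group therefore sits on N8, an atom that gets no new bond, right next to C3 and O7, the two nitrone atoms that do.

What should this change on N8 do to the barrier? The forecaster judged the alkyne a slightly electron-poor partner. It reasoned that a cyclopropyl group would push electron density onto nitrogen and raise the occupied frontier orbital of the nitrone. The forecaster reasoned that the ester would drain density through the methylene link and lower the same orbital. The forecaster expected the cyclopropyl member to have the lower barrier. It also guessed a size for the gap.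

The level is ωB97M-V/def2-TZVP//B3LYP-D3(BJ)/def2-SVP in the gas phase, the energies are given in electronic energy and a barrier is counted from the separated molecules, unless something else is named. On the ordering of the two members, the blind forecast that the cyclopropyl member would have the lower barrier does not hold: the barrier in electronic energy above the separated molecules at ωB97M-V/def2-TZVP//B3LYP-D3(BJ)/def2-SVP in the gas phase for the (methoxycarbonyl)methyl member, 8.6 kcal/mol, is lower than that for the cyclopropyl member, 10.4 kcal/mol. The blind forecast of 1.5 kcal/mol for the gap by which the cyclopropyl member would lie below the other, both barriers taken in electronic energy above the separated molecules at ωB97M-V/def2-TZVP//B3LYP-D3(BJ)/def2-SVP in the gas phase, came out 3.3 kcal/mol too large. In the calculation, the barrier in electronic energy above the separated molecules at ωB97M-V/def2-TZVP//B3LYP-D3(BJ)/def2-SVP in the gas phase of the cyclopropyl member lies 1.8 kcal/mol above that of the (methoxycarbonyl)methyl member.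

What do the two transition states look like at the new bonds? Take C3, the carbon neighbour of N8, where C3-C9 forms. Here C3-C9 at the transition state of the (methoxycarbonyl)methyl member, 2.18 Å, is longer than that bond at the transition state of the cyclopropyl member, 2.14 Å. O7 is the other neighbour of N8, and O7-C4 forms there. The cyclopropyl member shows lengths of 2.14 Å for C3-C9 and 2.15 Å for O7-C4 at the transition state of the cyclopropyl member, and the (methoxycarbonyl)methyl member shows lengths of 2.18 Å for C3-C9 and 2.17 Å for O7-C4 at the transition state of the (methoxycarbonyl)methyl member.

How far has each bond come at that point? The bond orders are of Wiberg's kind, in the IAO basis, at B3LYP-D3(BJ)/def2-SVP. The two members are about the same in the O7-C4 distance, the share of its change in bond order that C3-C9 has made and the share of its change in bond order that O7-C4 has made, all at the transition state. The transition state is early in both members.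

Where does the step end? In both products C3-N8 drops to a single bond and C9-C4 to a double bond. For the whole step, the reaction energy in electronic energy between the separate, relaxed molecules of the two sides at ωB97M-V/def2-TZVP//B3LYP-D3(BJ)/def2-SVP in the gas phase for the (methoxycarbonyl)methyl member, -55.4 kcal/mol, is lower than that for the cyclopropyl member, -52.8 kcal/mol.

One comparison of barriers remains, at the level of the geometries. The barrier in electronic energy above the separated molecules at B3LYP-D3(BJ)/def2-SVP in the gas phase for the (methoxycarbonyl)methyl member, 2.3 kcal/mol, is lower than that for the cyclopropyl member, 4.5 kcal/mol.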